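Notes to self, for this step: `C[C:6](=[O:1])[C@@H:8](C1CCCC1)[SiH3:5]>>C/[C:6]([O:1][SiH3:5])=[CH:8]/C1CCCC1`. The forecaster thought of one molecule in which the silyl group would walk from carbon to oxygen. The step drawn here, read from left to right, is a 1,3-shift of a silyl group from carbon to oxygen.

Reading the drawing: on the left Si5 is bonded to C8, and C8 also carries the cyclopentyl group and one hydrogen. C6 carries the methyl group and the carbonyl oxygen O1. On the right Si5-O1 is the new bond and Si5-C8 is lost. C8-C6 rises to a double bond and C6-O1 drops to a single bond. The hydrogen on C8 stays where it is.

The forecaster reasoned that a silicon-carbon bond traded for a stronger silicon-oxygen bond should release energy. It pictured Si5 bound to C8 and O1 at once, in a cyclic arrangement closed through C6. The forecaster thought silicon suited to this because it can expand its coordination. A small silyl group like this one should keep such an arrangement within reach. The forecaster argued that the cyclic arrangement would still be costly despite the favourable driving force. That cost should set the height of the barrier. Si5-C8 should be clearly stretched at the transition state, and Si5-O1 should be substantially formed by then. The forecaster reasoned that both bonds would be changed to comparable degrees. It reasoned too that the driving force would be balanced by the geometric constraint of the ring. The forecaster concluded that the transition state would be central.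

Now to what the calculation holds. The path runs in one stage. The saddle point carries a single imaginary frequency of 448i cm-1. Si5-O1 makes up 33% of the stretching of the two forming and breaking bonds in the imaginary mode, and Si5-C8 makes up 67% of the stretching of the two forming and breaking bonds in the imaginary mode.

How high is the climb? For the energies, barriers are counted from the minimum at the reactant end of the path; unless something else is named they are given in electronic energy, in the gas phase, at ωB97M-V/def2-TZVP//B3LYP-D3(BJ)/def2-SVP. The climb comes out as a barrier of 30.9 kcal/mol in electronic energy above the minimum at the reactant end of the path at ωB97M-V/def2-TZVP//B3LYP-D3(BJ)/def2-SVP in the gas phase. The blind forecast of 32.0 kcal/mol for the barrier in electronic energy above the minimum at the reactant end of the path at ωB97M-V/def2-TZVP//B3LYP-D3(BJ)/def2-SVP in the gas phase came out 1.1 kcal/mol too high, which counts as a hit. Next comes a -8.1 kcal/mol reaction energy in electronic energy between the minima at the two ends of the path at ωB97M-V/def2-TZVP//B3LYP-D3(BJ)/def2-SVP in the gas phase.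

On to the geometry. The breaking bond starts with Si5-C8 at 1.92 Å at the reactant end of the path. The optimised structure then has Si5-C8 at 2.26 Å at the transition state. Concerning that distance, the forecast of 2.25 Å for Si5-C8 came out 0.01 Å too short, which counts as a hit. On the oxygen side the computed geometry has Si5-O1 at 1.92 Å. The forecast of 1.95 Å for Si5-O1 came out 0.03 Å too long, which counts as a hit. The new bond ends with Si5-O1 at 1.68 Å at the product end of the path.

Next, the electrons. For this part, bond orders are Wiberg bond orders in the IAO basis and charges are IAO charges, at B3LYP-D3(BJ)/def2-SVP. On silicon the calculation has Si5 with a charge of 0.62 e at the reactant end of the path, and then Si5 with a charge of 0.76 e at the transition state. The oxygen pair is O1 with a charge of -0.42 e at the reactant end of the path and O1 with a charge of -0.49 e at the transition state. The carbon that loses the silicon has C8 with a charge of -0.40 e at the reactant end of the path and C8 with a charge of -0.38 e at the transition state.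

How far have the bonds come at the saddle point? The two drawn as changing carry an Si5-O1 bond order of 0.45 and an Si5-C8 bond order of 0.40. Beside these stand a C8-C6 bond order of 1.31 and a C6-O1 bond order of 1.38. Si5-O1 has covered 55% of the way to its product bond order, and Si5-C8 has covered 54% of the way to its product bond order. On average the two forming and breaking bonds stand at 55% of their change in bond order. The blind forecast that the transition state would be central holds: the saddle point is central.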